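`Fc1c(F)c(F)c([N:1]=[N+:3]=[N-:6])c(F)c1F.CN(C)[CH:9]=[CH2:7]`

In the azide, the nitrogen N1 carries a pentafluorophenyl ring, N3 stands in the middle of the chain and N6 ends it. In the alkene, C9 carries a dimethylamino group and C7 is a bare methylene end. The step as drawn is `Fc1c(F)c(F)c([N:1]=[N+:3]=[N-:6])c(F)c1F.CN(C)[CH:9]=[CH2:7]>>CN(C)[C@@H:9]1[N:6]=[N:3][N:1](c2c(F)c(F)c(F)c(F)c2F)[CH2:7]1`. As drawn, from left to right, this step is a 1,3-dipolar cycloaddition of an azide to an alkene. Two bonds form, N1-C7 and N6-C9, closing a five-membered ring in the product. C7-C9 drops to a single bond, and N1-N3 drops to a single bond.

The forecaster reasoned that the pentafluorophenyl ring should withdraw electrons strongly and lower the empty orbital of the azide. The forecaster judged the electron-rich enamine and the electron-poor azide to be well matched. The forecaster reasoned that such a match should keep the barrier low. The forecaster thought that turning two pi bonds into two sigma bonds should be strongly exothermic. It thought that the lost conjugation of the enamine nitrogen lone pair should count against that gain.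

Unless something else is named, barriers are counted from the separated molecules and given in electronic energy, in the gas phase, at ωB97M-V/def2-TZVP//B3LYP-D3(BJ)/def2-SVP. The calculation finds a barrier of 21.0 kcal/mol above the separated molecules, in electronic energy at ωB97M-V/def2-TZVP//B3LYP-D3(BJ)/def2-SVP in the gas phase. As to the height of the climb, the blind forecast of 12.0 kcal/mol for the barrier in electronic energy above the separated molecules at ωB97M-V/def2-TZVP//B3LYP-D3(BJ)/def2-SVP in the gas phase came out 9.0 kcal/mol too low.

The energy of the saddle point can now be taken through its other kinds. The first correction gives a barrier of 21.9 kcal/mol above the separated molecules, in electronic energy with zero-point energy at ωB97M-V/def2-TZVP//B3LYP-D3(BJ)/def2-SVP in the gas phase. Next comes a barrier of 21.5 kcal/mol above the separated molecules, in enthalpy at ωB97M-V/def2-TZVP//B3LYP-D3(BJ)/def2-SVP in the gas phase. The harmonic free energy brings a barrier of 34.2 kcal/mol above the separated molecules, in free energy (harmonic, 1 atm) at ωB97M-V/def2-TZVP//B3LYP-D3(BJ)/def2-SVP in the gas phase. Treating the low modes after Grimme yields a barrier of 35.6 kcal/mol above the separated molecules, in free energy (low modes after Grimme, 1 atm) at ωB97M-V/def2-TZVP//B3LYP-D3(BJ)/def2-SVP in the gas phase. The standard state of a free energy is the concentration or pressure at which every species is taken to stand, and for dissolved molecules it is the unit molar concentration. On the molar scale, the harmonic treatment yields a barrier of 32.3 kcal/mol above the separated molecules, in free energy (harmonic, 1 M) at ωB97M-V/def2-TZVP//B3LYP-D3(BJ)/def2-SVP in the gas phase. The treatment of the low modes on that scale yields a barrier of 33.7 kcal/mol above the separated molecules, in free energy (low modes after Grimme, 1 M) at ωB97M-V/def2-TZVP//B3LYP-D3(BJ)/def2-SVP in the gas phase.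

The count so far has started from the separated molecules. The complex of the two partners offers a second zero. This zero gives a barrier of 30.1 kcal/mol above the complex of the two partners, in electronic energy at ωB97M-V/def2-TZVP//B3LYP-D3(BJ)/def2-SVP in the gas phase. The harmonic molar free energy gives a barrier of 30.6 kcal/mol above the complex of the two partners, in free energy (harmonic, 1 M) at ωB97M-V/def2-TZVP//B3LYP-D3(BJ)/def2-SVP in the gas phase. Counted from the complex of the two partners the barrier in electronic energy at B3LYP-D3(BJ)/def2-SVP in the gas phase is 11.4 kcal/mol higher than counted from the separated molecules. One caution: in a basis of this size each partner borrows the other's basis functions once the two are close, which lowers the complex and the transition state by a few kcal/mol against the separated molecules (basis-set superposition).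

Where does the step lead? The step shows a -28.0 kcal/mol reaction energy between the separate, relaxed molecules of the two sides, in electronic energy at ωB97M-V/def2-TZVP//B3LYP-D3(BJ)/def2-SVP in the gas phase. The blind forecast of -35.0 kcal/mol for the reaction energy in electronic energy between the separate, relaxed molecules of the two sides at ωB97M-V/def2-TZVP//B3LYP-D3(BJ)/def2-SVP in the gas phase came out 7.0 kcal/mol too low. The path shows a -19.0 kcal/mol reaction energy between the minima at the two ends of the path, in electronic energy at ωB97M-V/def2-TZVP//B3LYP-D3(BJ)/def2-SVP in the gas phase. The same path shows a -12.6 kcal/mol reaction energy between the minima at the two ends of the path, in electronic energy at B3LYP-D3(BJ)/def2-SVP in the gas phase.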